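Question: for the rearrangement `CC(C)[C@@H:1]([O:4][CH:5]=[CH2:2])[CH:7]=[CH2:9]>>CC(C)/[CH:1]=[CH:7]\[CH2:9][CH2:2][CH:5]=[O:4]`, what does "the barrier" mean, and which numbers belong to it?

Answer. Start with the groups around the reacting atoms in `CC(C)[C@@H:1]([O:4][CH:5]=[CH2:2])[CH:7]=[CH2:9]`. C1 is a stereocentre that carries an isopropyl group, the ether oxygen O4 and the vinyl group made of C7 and C9. O4 is bonded on its other side to C5, which is doubly bonded to the terminal methylene C2. The atoms C1, O4, C5, C2, C9 and C7 make a chain of six with a double bond at each end.

In the product `CC(C)/[CH:1]=[CH:7]\[CH2:9][CH2:2][CH:5]=[O:4]` the chain is joined at its ends and opened at the ether. C2-C9 forms. O4-C1 breaks. C5-O4 rises to a double bond, giving an aldehyde, and C1-C7 rises to a double bond, giving the new alkene next to the isopropyl group. C2-C5 drops to a single bond, and C7-C9 drops to a single bond. At the transition state the reacting atoms form a ring of six atoms, in the boat shape.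

How high does this saddle point lie, and above which starting point? A convention is needed for the answer: what follows is electronic energy at ωB97M-V/def2-TZVP on geometries from B3LYP-D3(BJ)/def2-SVP in the gas phase wherever nothing else is named, with each barrier counted from the reactant at its lowest located minimum.

On that footing the calculation gives a barrier of 37.3 kcal/mol in electronic energy above the reactant at its lowest located minimum at ωB97M-V/def2-TZVP//B3LYP-D3(BJ)/def2-SVP in the gas phase.

A second starting point is the minimum that the path itself reaches on the reactant side. Counted from there, the calculation gives a barrier of 32.9 kcal/mol in electronic energy above the minimum at the reactant end of the path at ωB97M-V/def2-TZVP//B3LYP-D3(BJ)/def2-SVP in the gas phase.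

What do other levels of theory give on the unchanged geometry? According to the calculation, the same saddle point gives a barrier in electronic energy above the reactant at its lowest located minimum in the gas phase of 30.5 kcal/mol at B3LYP-D3(BJ)/def2-SVP, 29.1 kcal/mol at B3LYP-D3(BJ)/def2-TZVP, 40.0 kcal/mol at M06-2X/def2-SVP, 38.5 kcal/mol at M06-2X/def2-TZVP and 37.3 kcal/mol at ωB97M-V/def2-TZVP.

How does each stand against the level of the geometry itself? With the functional kept, going from B3LYP-D3(BJ)/def2-SVP to B3LYP-D3(BJ)/def2-TZVP//B3LYP-D3(BJ)/def2-SVP, in electronic energy in the gas phase, lowers the barrier, counted from the reactant at its lowest located minimum, by 1.3 kcal/mol. With the basis kept and the functional exchanged, going from B3LYP-D3(BJ)/def2-SVP to M06-2X/def2-SVP//B3LYP-D3(BJ)/def2-SVP, in electronic energy in the gas phase, raises the barrier, counted from the reactant at its lowest located minimum, by 9.5 kcal/mol. With both exchanged, going from B3LYP-D3(BJ)/def2-SVP to M06-2X/def2-TZVP//B3LYP-D3(BJ)/def2-SVP, in electronic energy in the gas phase, raises the barrier, counted from the reactant at its lowest located minimum, by 8.0 kcal/mol.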